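`NC(=O)[C:4](=[CH:9]/[CH:11]=[CH2:1])/[CH:6]=[CH:3]\[CH3:2]`

Question: how high is the barrier of this hydrogen migration, and which number does "the barrier" mean?

H2 sits on the methyl carbon C2, which is bonded to C3. C1 is a methylene end bonded to C11. The carboxamide group sits on C4, in the middle of the chain C2, C3, C6, C4, C9, C11, C1. The reaction as drawn is `NC(=O)[C:4](=[CH:9]/[CH:11]=[CH2:1])/[CH:6]=[CH:3]\[CH3:2]>>NC(=O)[C:4](/[CH:9]=[CH:11]\[CH3:1])=[CH:6]/[CH:3]=[CH2:2]`. H2-C1 forms and H2-C2 breaks, while C2-C3, C6-C4 and C9-C11 each rise to a double bond and C3-C6, C4-C9 and C11-C1 each drop to a single bond.

The step drawn here, read from left to right, is a [1,7]-sigmatropic hydrogen shift.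

The forecaster reasoned that the product was the same molecule as the reactant. It expected the two sides to lie level in energy. The forecaster argued that the breaking bond at C2 was allylic and therefore weakened. It thought the long chain should reach the twisted geometry of the shift with ease. The forecaster judged that the amide on C4 would leave the electronic picture unchanged. The forecaster inferred its barrier from these points.

For the climb to the saddle point, energies are given in electronic energy at ωB97M-V/def2-TZVP//B3LYP-D3(BJ)/def2-SVP in the gas phase, unless something else is named, and a barrier is counted from the reactant at its lowest located minimum. The calculation gives a 30.1 kcal/mol barrier in electronic energy above the reactant at its lowest located minimum at ωB97M-V/def2-TZVP//B3LYP-D3(BJ)/def2-SVP in the gas phase. The blind forecast of 23.0 kcal/mol for the barrier in electronic energy above the reactant at its lowest located minimum at ωB97M-V/def2-TZVP//B3LYP-D3(BJ)/def2-SVP in the gas phase was 7.1 kcal/mol too low.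

The kind of energy comes next. Counting zero-point motion yields a 28.0 kcal/mol barrier in electronic energy with zero-point energy above the reactant at its lowest located minimum at ωB97M-V/def2-TZVP//B3LYP-D3(BJ)/def2-SVP in the gas phase. The enthalpy of activation is the heat content of the saddle point minus that of the reactant, with zero-point and thermal motion counted in. For this quantity the saddle point stands at a 27.0 kcal/mol barrier in enthalpy above the reactant at its lowest located minimum at ωB97M-V/def2-TZVP//B3LYP-D3(BJ)/def2-SVP in the gas phase. The harmonic treatment brings a 29.5 kcal/mol barrier in free energy (harmonic, 1 atm) above the reactant at its lowest located minimum at ωB97M-V/def2-TZVP//B3LYP-D3(BJ)/def2-SVP in the gas phase. Going from electronic energy to free energy (harmonic, 1 atm) at B3LYP-D3(BJ)/def2-SVP in the gas phase moves the barrier, counted from the reactant at its lowest located minimum, by 0.6 kcal/mol, which counts as about the same. Treating the low modes separately brings a 29.2 kcal/mol barrier in free energy (low modes after Grimme, 1 atm) above the reactant at its lowest located minimum at ωB97M-V/def2-TZVP//B3LYP-D3(BJ)/def2-SVP in the gas phase.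

Now the standard state. The harmonic treatment has a 29.5 kcal/mol barrier in free energy (harmonic, 1 M) above the reactant at its lowest located minimum at ωB97M-V/def2-TZVP//B3LYP-D3(BJ)/def2-SVP in the gas phase. The low-mode treatment has a 29.2 kcal/mol barrier in free energy (low modes after Grimme, 1 M) above the reactant at its lowest located minimum at ωB97M-V/def2-TZVP//B3LYP-D3(BJ)/def2-SVP in the gas phase.

From where is the barrier counted? The count so far starts at the reactant's lowest minimum. A second starting point gives a 23.4 kcal/mol barrier in electronic energy above the minimum at the reactant end of the path at ωB97M-V/def2-TZVP//B3LYP-D3(BJ)/def2-SVP in the gas phase.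

Last comes where the step leads. The two sides have a 0.0 kcal/mol reaction energy in electronic energy between the separate, relaxed molecules of the two sides at ωB97M-V/def2-TZVP//B3LYP-D3(BJ)/def2-SVP in the gas phase. The blind forecast of 0.0 kcal/mol for the reaction energy in electronic energy between the separate, relaxed molecules of the two sides at ωB97M-V/def2-TZVP//B3LYP-D3(BJ)/def2-SVP in the gas phase was exactly right, which counts as a hit. The path shows a -2.1 kcal/mol reaction energy in electronic energy between the minima at the two ends of the path at ωB97M-V/def2-TZVP//B3LYP-D3(BJ)/def2-SVP in the gas phase. The same two minima give a -2.0 kcal/mol reaction energy in electronic energy between the minima at the two ends of the path at B3LYP-D3(BJ)/def2-SVP in the gas phase.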